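`Fc1c(F)c(F)c([C:2]#[N+:7][CH2-:3])c(F)c1F.CCN(C)[C:1]#[N:4]`

Two bonds have to be made here, C2-C1 and C3-N4, and the drawing has none that breaks: `Fc1c(F)c(F)c([C:2]#[N+:7][CH2-:3])c(F)c1F.CCN(C)[C:1]#[N:4]>>CCN(C)[C:1]1=[N:4][CH2:3][N:7]=[C:2]1c1c(F)c(F)c(F)c(F)c1F`. As drawn, from left to right, this step is a 1,3-dipolar cycloaddition of a nitrile ylide to a cyano group.

One molecule is the nitrile ylide, `[CH2-:3][N+:7]#[C:2]c1c(F)c(F)c(F)c(F)c1F`, with its three-atom chain of C2, N7 and C3. C2 carries a phenyl ring whose other five positions all bear fluorine, and a triple bond joins C2 to N7 as drawn. N7 has the formal positive charge. C3 is a methylene end with the formal negative charge, joined to N7 by a single bond. The other molecule, `CCN(C)[C:1]#[N:4]`, holds the cyano group, with a triple bond between C1 and N4. C1 carries an amine nitrogen, and that nitrogen bears one ethyl group and one methyl group. N4 is the bare end of the cyano group, bonded to C1 alone. The new bonds link the two ends of the chain to the two ends of the cyano group: C2, the carbon with the fluorinated ring, bonds to C1, the carbon with the amine, and the methylene end C3 bonds to N4. Both formal charges are gone in `CCN(C)[C:1]1=[N:4][CH2:3][N:7]=[C:2]1c1c(F)c(F)c(F)c(F)c1F`, whose new feature is a five-membered ring of C1, N4, C3, N7 and C2. C1-N4 is a double bond in this ring, and a double bond now joins N7 to C2. C3 is a ring methylene between two nitrogens.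

The two barriers told here count from the separated molecules; in this class two molecules meet at the saddle point; all at B3LYP-D3(BJ)/def2-SVP, geometries and harmonic frequencies too, as ideal gases at 298.15 K and 1 atm each. Three terms lead from the electronic barrier to the free energy of activation: zero-point energy, thermal enthalpy, and minus the temperature times the entropy, each as a change. This step shows 5.1 kcal/mol as electronic barrier and 19.4 kcal/mol in free energy, hence a correction of +14.3 kcal/mol. The entropy term alone comes to +13.5 kcal/mol: at the saddle point two molecules move as one unit, and free motion has turned into vibration. Four in five corrections among 34 counted steps of this class fall between +12.7 kcal/mol and +14.2 kcal/mol; the median is +13.3 kcal/mol; the step told here lies over that range. The class's lesson for a further step: electronic barrier plus 13.3 kcal/mol for the barrier in free energy; a margin of 0.9 kcal/mol covered at least four in five counted steps. Here: 18.4 kcal/mol by the sum, 19.4 kcal/mol by the calculation: 1.0 kcal/mol apart, outside the margin.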